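I want the bonds before anything else, and the drawing gives them.

`[CoH:1]<-1(<-[C-]#[O+])(<-[C-]#[O+])(<-[CH2:3]=[CH:4]1CSC1=CC(=O)C(N[C@H]2CC[C@H](O)CC2)=CC1=O)<-[P:5](C)(C)C>>[Co:1](<-[C-]#[O+])(<-[P:5](C)(C)C)(<-[C-]#[O+])[CH2:3][CH2:4]CSC1=CC(=O)C(=CC1=O)N[C@H]1CC[C@H](O)CC1`

C4-H1 forms while Co1-H1 and Co1-C4 turn into an agostic contact. The drawing omits it, but at the end H1 and C4 are still held by Co1, an agostic contact. What happens here is a hydride shift from cobalt to the inner carbon of a bound alkene. In the starting complex Co1 holds trimethylphosphine and two carbon monoxide ligands. I also find H1 bonded to the metal and the alkene C3-C4 held side-on. C3 is the end methylene. C4 carries a thioether side chain that ends in a quinone ring, and that ring bears an aminocyclohexanol. The carbonyls and P5 stay on Co1, and C3 ends as an alkyl on the metal. The quinone end stays as drawn. This is one step of the cycle, from a complex treated as already formed. One arrangement of the ligands was computed. No other reactive group of the molecule was tried. The energies and structures were obtained with OrbMol v2, which is a neural network potential; OrbMol v2 was fitted to ωB97M-V/def2-TZVPD, and a small network trained at this level on similar steps corrected energies and geometries alike. All three points were calculated as singlets.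

The forecaster was given the drawing, the kind of step, the method and a note on the starting form, and no number. The forecaster read a crowded, electron-rich cobalt with the hydride H1 axial, P5 opposite it and the alkene in the equatorial plane beside the carbonyls. It reasoned that the alkene, out of line with Co1-H1, had to turn first, at the cost of back-donation that the strongly donating phosphine made stronger than in an all-carbonyl analogue. It weighed against this a more hydridic hydrogen and a weaker Co1-H1, and it judged that the carbonyls kept the metal soft and mobile, for a barrier of middling height. It expected C3 to stay on the metal as a primary alkyl, with the sulfur-bearing chain on C4 adding some strain at the saddle point. The forecaster judged the product an unsaturated alkyl that had lost the alkene's hold and the hydride, and it reasoned that a beta-agostic contact or the nearby sulfur recovered much of that loss, leaving the step slightly uphill. It pictured the saddle point as a tight ring of atoms, with Co1-H1 only a little stretched and C4-H1 still long.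

Now I turn to the calculation. Gas-phase electronic energy is meant, measured from the starting minimum. I get a climb of 7.3 kcal/mol to the saddle point. The path began from one initial conformer. The forecast of 13.0 kcal/mol for the barrier ended up 5.7 kcal/mol too high. How does the step end? The end lies 2.5 kcal/mol below the start, and I also read an activation barrier of 9.8 kcal/mol for the way back. The guess for end minus start, 3.0 kcal/mol, came out 5.5 kcal/mol too high. The electronic energies hold no zero-point energy, and a hydrogen moves in this step.

Next I look at the shape. What does the alkene do on the way? At the start the alkene lies across the line from Co1 to H1, and at the transition state it is still partly turned. And the phosphine? On Co1, P5 starts opposite H1, and at the end it stands beside H1. When does the hydrogen leave the metal? Co1-H1 is 1.46 Å before the step, 1.49 Å at the saddle point and 1.72 Å after the step. The guess for Co1-H1 at the transition state, 1.53 Å, turned out 0.04 Å too long. How far has it reached C4? C4-H1 runs from 1.67 Å at the saddle to 1.17 Å after the step. For C4-H1 in the transition structure the guess was 1.62 Å, 0.05 Å too short. What holds C4 to the metal along the way? Co1-C4 stands at 2.09 Å at the transition state, against 2.07 Å before the step and 2.21 Å after the step. What about the alkene bond itself? C4-C3 reads 1.41 Å in the transition state, against 1.40 Å before the step and 1.50 Å after the step. And the carbon that stays on cobalt? At the saddle point Co1-C3 is 2.02 Å, after the step 1.96 Å. What angles frame the moving hydrogen? The angle Co1-H1-C4 measures 83° at the saddle point, and at the saddle point the angle C3-Co1-H1 comes to 87°. Last, I check the phosphine's hold on the metal. Co1-P5 reads 2.20 Å at the saddle point, against 2.25 Å before the step and 2.23 Å after the step. The drawing fixed which carbon ends on cobalt, and the calculation did not choose it.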